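Student: How high is the barrier when the hydroxyl and the carbonyl group of `CC(C)C(=O)C(C)O` swap places, and what does the saddle point look like?

Let us begin with what a forecaster had in hand. It saw the drawn structures, the list of bonds that change, the level and the medium. It saw none of the numbers. With labels the step reads `CC(C)[C:5](=[O:8])[CH:1](C)[OH:4]>>CC(C)[CH:5]([OH:8])[C:1](C)=[O:4]`. In the reactant, C1 bears a methyl group, the hydrogen H1 and the hydroxyl group made of O4 and H4. Its neighbour C5 bears the isopropyl group and is doubly bonded to O8. In the product, the former H1 stands on C5 and the former H4 stands on O8. Four bonds to hydrogen are involved: C5-H1 forms, O8-H4 forms, C1-H1 breaks and O4-H4 breaks. Beside them, C1-O4 rises to a double bond and C5-O8 drops to a single bond. The product is `CC(=O)C(O)C(C)C`, again one molecule with a hydroxyl group next to a ketone.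

Now the reasoning from the structures alone. The forecaster reasoned that both sides are isomers of almost the same type, so that the step should change the energy very little. From that it inferred that the transition state should be central. The forecaster pictured H1 bridging C1 and C5 in a tight three-centre arrangement, roughly equally distant from both carbons. The proton H4 was expected to lie between the two oxygens, moved somewhat toward O8 but still closer to O4. The forecaster argued that a bridging hydrogen of this sort would be poorly stabilised. It also thought that the negative charge building on O8 would be only partly compensated by the incoming proton. The help from the isopropyl group and the methyl group was expected to be small. The forecaster concluded that both hydrogens moving without a catalyst should cost a great deal of energy.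

Next, the geometry of the saddle point, where the reacting atoms form a ring of six atoms. The calculation gives lengths of 1.56 Å for C5-H1 and 1.05 Å for O8-H4 and 1.30 Å for C1-H1 and 1.58 Å for O4-H4 at the transition state. For the bonding itself one convention is needed: the bond orders are of Wiberg's kind, in the IAO basis and the charges are IAO charges, at B3LYP-D3(BJ)/def2-SVP on the data set's geometries. On the two bonds of the proton H4: O4-H4 has made 79% of its change in bond order at the transition state, and O8-H4 has made 77% of its change in bond order. On the two bonds of H1: C1-H1 has made 45% of its change in bond order, and C5-H1 has made 34% of its change in bond order. Over the whole set, on average the four forming and breaking bonds stand at 59% of their change in bond order. For the two carbon-oxygen bonds the calculation gives a bond order of 1.34 for C1-O4 and a bond order of 1.30 for C5-O8.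

Now your question about the height. A word on conventions: the level is B3LYP-D3/TZVP in the gas phase and the energies are given in electronic energy, unless something else is named; a barrier is counted from the reactant as the data set optimised it on its own. The energies are the RGD1 data set's own, at B3LYP-D3/TZVP; the set assigned the saddle point to this reaction with a trained classifier and reports no path followed from it at a DFT level; bond orders and charges are ours, at B3LYP-D3(BJ)/def2-SVP on the data set's geometries. For the forward direction the calculation gives a 41.9 kcal/mol barrier in electronic energy at B3LYP-D3/TZVP in the gas phase (above the reactant as the data set optimised it on its own). Between the two sides it gives a reaction energy of -1.1 kcal/mol in electronic energy at B3LYP-D3/TZVP in the gas phase (between the molecules of the two sides, each as the data set optimised it on its own). For the way back it gives a reverse barrier of 43.0 kcal/mol in electronic energy at B3LYP-D3/TZVP in the gas phase (above the product as the data set optimised it on its own).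

That leaves the verdicts, item by item. On the height: the blind forecast of 45.0 kcal/mol for the barrier in electronic energy at B3LYP-D3/TZVP in the gas phase (above the reactant as the data set optimised it on its own) came out 3.1 kcal/mol too high. On the character of the saddle point: the blind forecast that the transition state would be central holds: this is a central transition state. On the new bond to carbon: the blind forecast of 1.40 Å for C5-H1 at the transition state came out 0.16 Å too short. On the old bond of the proton: the forecast of 1.20 Å for O4-H4 came out 0.38 Å too short.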